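`F[C:2](=[CH2:8])[CH:5]=[O:7].C1C[CH:3]=[CH:6]O1>>F[C:2]1=[CH:5][O:7][C@@H:3]2CCO[C@@H:6]2[CH2:8]1`

`CC[C:2](=[CH2:8])[CH:5]=[O:7].C1C[CH:3]=[CH:6]O1>>CC[C:2]1=[CH:5][O:7][C@@H:3]2CCO[C@@H:6]2[CH2:8]1`

Read from left to right, both reactions drawn here are of one class: each is a hetero-Diels-Alder reaction of a heterodiene with an alkene.

Both reactions share one alkene partner, dihydrofuran, a five-membered ring of one oxygen and four carbons whose only double bond joins C3 and C6. C6 carries the ring oxygen, and C3 carries a ring methylene. Both also share the heterodiene skeleton, the four-atom chain C8, C2, C5, O7: a terminal methylene, C8, is double-bonded to C2, and an aldehyde group, C5 with its oxygen O7, is attached to C2. In each reaction two bonds form: C8-C6 and O7-C3. C8-C2 drops to a single bond, C5-O7 drops to a single bond, C6-C3 drops to a single bond, and C2-C5 rises to a double bond. The one group that is changed stands on C2: the fluoro member carries a fluorine atom there, the ethyl member an ethyl group. C2 takes part in neither new bond; it is directly bonded to C8, an atom that gains a new bond. Each product is a fused bicycle: a new six-membered ring of C2, C5, O7, C3, C6 and C8, with a double bond between C2 and C5, shares C3 and C6 with the original five-membered ring, and the fluorine atom or ethyl group remains on C2.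

A barrier means, for both members, the height above the separated molecules; electronic energy and the gas phase hold for every barrier here; the geometries come from B3LYP-D3(BJ)/def2-SVP for both levels; no lower barrier is named where the two lie within 1.0 kcal/mol. The members are compared by their endo transition states, and the exo ones are left out.

At B3LYP-D3(BJ)/def2-SVP, the fluoro member has a barrier of 19.8 kcal/mol and the ethyl member one of 21.2 kcal/mol: the fluoro member has the lower one, by 1.4 kcal/mol.

The fluoro member's barrier stands at 23.7 kcal/mol and the ethyl member's at 25.5 kcal/mol at B3LYP-D3(BJ)/def2-TZVP; between the two lies a gap of 1.8 kcal/mol, the fluoro member being the lower.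

The barriers move by +3.9 kcal/mol for the fluoro member and by +4.3 kcal/mol for the ethyl member between B3LYP-D3(BJ)/def2-SVP and B3LYP-D3(BJ)/def2-TZVP; the gap, the ethyl member's barrier less the fluoro member's, goes from +1.4 kcal/mol to +1.8 kcal/mol: a move of 0.4 kcal/mol.

For the 110 pairs counted in this class, which 138 reactions make up, the sizes of the moves have these medians: 3.7 kcal/mol for a barrier, 0.3 kcal/mol for a gap; for eight of ten gaps the move is 0.6 kcal/mol or less; counted over the 65 pairs whose gap is called at B3LYP-D3(BJ)/def2-SVP: the same order at B3LYP-D3(BJ)/def2-TZVP in 63, the other order in none, too close to call in 2; the count holds this pair too.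

With a further pair of the class in view, the estimate of the gap at B3LYP-D3(BJ)/def2-TZVP is the gap at B3LYP-D3(BJ)/def2-SVP, to within 0.6 kcal/mol in eight cases of ten; a single barrier is another matter: its median move, 3.7 kcal/mol, is at least twice the gap's, 0.3 kcal/mol; these numbers are on the change of level alone, not on how true either level is.

Worked on this pair: a move of 0.4 kcal/mol, within the 0.6 kcal/mol that eight of ten keep; and the order stands: the lower barrier is the fluoro member's at B3LYP-D3(BJ)/def2-SVP and at B3LYP-D3(BJ)/def2-TZVP.

How often such an estimate holds was counted on some computed cases of the class; for further cases it may hold less often.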